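Two groups stand on or beside the reacting atoms in the step drawn as `C1CC1[C:6]([CH:3]=[CH2:8])=[CH2:5].FC(F)[CH:7]=[O:2]>>FC(F)[C@H:7]1[CH2:5][C:6](C2CC2)=[CH:3][CH2:8][O:2]1`. The cyclopropyl ring sits on C6, an inner carbon of the diene, directly beside the methylene end C5. The other methylene end, C8, is attached to C3, which carries one hydrogen and joins C8 to C6. In the aldehyde, the difluoromethyl group sits on the carbonyl carbon C7, which also carries one hydrogen, and O2 is the carbonyl oxygen.

As drawn, from left to right, this step is a hetero-Diels-Alder reaction of a diene with a heterodienophile.

Two bonds form, C5-C7 and C8-O2. C6-C3 rises to a double bond, while C5-C6, C3-C8 and C7-O2 each drop to a single bond. In the drawn product, O2, C8, C3, C6, C5 and C7 make up a six-membered ring, with the cyclopropyl ring on C6 and the difluoromethyl group on C7. At the saddle point the reacting atoms form a ring of six atoms, and the arrangement is exo, with the difluoromethyl group as the reference group.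

The saddle point and the minima on both sides were optimised at B3LYP-D3(BJ)/def2-SVP, and every other level discussed here is a single point on those structures. Two questions are open. How high is the barrier of this step, and what energy separates its two sides? And how far do these two numbers differ from one level to another?

Unless something else is named, barriers are counted from the separated molecules and given in electronic energy, in the gas phase, at B3LYP-D3(BJ)/def2-SVP. For the saddle point, the calculation finds a 10.3 kcal/mol barrier at B3LYP-D3(BJ)/def2-SVP in the gas phase, in electronic energy, above the separated molecules. For the step as a whole, it has a reaction energy of -35.6 kcal/mol at B3LYP-D3(BJ)/def2-SVP in the gas phase, in electronic energy, between the separate, relaxed molecules of the two sides.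

The first single point exchanges the basis set alone. Its barrier is a 14.9 kcal/mol barrier at B3LYP-D3(BJ)/def2-TZVP//B3LYP-D3(BJ)/def2-SVP in the gas phase, in electronic energy, above the separated molecules, and its counterpart for the whole step is a reaction energy of -27.7 kcal/mol at B3LYP-D3(BJ)/def2-TZVP//B3LYP-D3(BJ)/def2-SVP in the gas phase, in electronic energy, between the separate, relaxed molecules of the two sides. Going from B3LYP-D3(BJ)/def2-SVP to B3LYP-D3(BJ)/def2-TZVP//B3LYP-D3(BJ)/def2-SVP, in electronic energy in the gas phase, raises the barrier, counted from the separated molecules, by 4.6 kcal/mol.

Next in the series stands B3LYP/6-31G(d), with yet another basis set. The calculation there yields a 15.9 kcal/mol barrier at B3LYP/6-31G(d)//B3LYP-D3(BJ)/def2-SVP in the gas phase, in electronic energy, above the separated molecules. The whole step comes out with a reaction energy of -30.1 kcal/mol at B3LYP/6-31G(d)//B3LYP-D3(BJ)/def2-SVP in the gas phase, in electronic energy, between the separate, relaxed molecules of the two sides. Going from B3LYP-D3(BJ)/def2-SVP to B3LYP/6-31G(d)//B3LYP-D3(BJ)/def2-SVP, in electronic energy in the gas phase, raises the barrier, counted from the separated molecules, by 5.6 kcal/mol.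

Two other functionals then take up the basis set of the first single point. One of them provides an 11.7 kcal/mol barrier at PBE0-D3(BJ)/def2-TZVP//B3LYP-D3(BJ)/def2-SVP in the gas phase, in electronic energy, above the separated molecules, and for the whole step a reaction energy of -38.3 kcal/mol at PBE0-D3(BJ)/def2-TZVP//B3LYP-D3(BJ)/def2-SVP in the gas phase, in electronic energy, between the separate, relaxed molecules of the two sides. Going from B3LYP-D3(BJ)/def2-SVP to PBE0-D3(BJ)/def2-TZVP//B3LYP-D3(BJ)/def2-SVP, in electronic energy in the gas phase, raises the barrier, counted from the separated molecules, by 1.4 kcal/mol.

The last of the series provides an 18.1 kcal/mol barrier at ωB97X-D/def2-TZVP//B3LYP-D3(BJ)/def2-SVP in the gas phase, in electronic energy, above the separated molecules, and for the whole step a reaction energy of -33.7 kcal/mol at ωB97X-D/def2-TZVP//B3LYP-D3(BJ)/def2-SVP in the gas phase, in electronic energy, between the separate, relaxed molecules of the two sides. Going from B3LYP-D3(BJ)/def2-SVP to ωB97X-D/def2-TZVP//B3LYP-D3(BJ)/def2-SVP, in electronic energy in the gas phase, raises the barrier, counted from the separated molecules, by 7.8 kcal/mol.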